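What has to happen to the bonds in `COC(=O)[C:4]1=[CH:3][C@@H:5]2[C@H](C(F)(F)F)[C@H](C)[C@H:6]1[O:7][C:1]2=O>>COC(=O)[C:4]1=[CH:6][C@@H](C)[C@@H](C(F)(F)F)[CH:5]=[CH:3]1.O=[C:1]=[O:7]`, and how far does the barrier of this step depend on the kind of calculation?

Two bonds have to break, C5-C1 and C6-O7, and no two atoms that are unbonded in the reactant become bonded. The step drawn here, read from left to right, is a retro-Diels-Alder loss of carbon dioxide from the bicyclic adduct of a 2-pyrone and an alkene.

The reactant is a bicycle with C5 and C6 as its bridgeheads, each carrying one hydrogen, and three bridges link them. One bridge is C3-C4, drawn as a double bond: C3 bears a hydrogen and is attached to C5, while C4 bears the methyl ester group and is attached to C6. Another bridge is made of two saturated carbons: the one on C5 bears the trifluoromethyl group and the one on C6 bears the methyl group. The remaining bridge is the lactone, with the carbonyl carbon C1 attached to C5 and the ring oxygen O7 attached to C6.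

Once C5-C1 and C6-O7 are broken, the lactone bridge leaves as carbon dioxide, in which O7-C1 rises to a double bond. The six-membered carbon ring is left as a cyclohexadiene: C5-C3 rises to a double bond, C4-C6 rises to a double bond, and C3-C4 drops to a single bond. C5 and C6 are now alkene carbons, each bearing one hydrogen, and the ester group stands on the diene at C4.

On geometries from B3LYP-D3(BJ)/def2-SVP throughout: electronic energies in the gas phase, with barriers from the reactant at its lowest located minimum. -3.0 kcal/mol: by so much this step's barrier moves from B3LYP-D3(BJ)/def2-SVP, 33.5 kcal/mol, to B3LYP-D3(BJ)/def2-TZVP, 30.5 kcal/mol. Its class, 244 steps computed alike, has a median of -2.4 kcal/mol for that change, with eight of ten from -3.0 kcal/mol to -1.9 kcal/mol: this step lies at the lower edge of that span. The barrier at B3LYP-D3(BJ)/def2-TZVP of a next step computed alike is estimated by its barrier at B3LYP-D3(BJ)/def2-SVP with the class's median added, give or take 0.6 kcal/mol: in the class itself that held for eight of ten or more of the steps. With nothing added this step's barriers at B3LYP-D3(BJ)/def2-SVP and at B3LYP-D3(BJ)/def2-TZVP lie 3.0 kcal/mol apart; the sum with the median, 31.1 kcal/mol, is 0.6 kcal/mol off, within the allowance. This step is one of the 244 steps counted. With the geometries unchanged, a better level, ωB97M-V/def2-TZVP, gives this step a barrier of 39.5 kcal/mol.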